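`COCc1ccc([C:6]#[N+:3][S-:7])cc1.Cl[C:1]#[CH:5]>>COCc1ccc(-[c:6]2[n:3][s:7][cH:5][c:1]2Cl)cc1`

`COCc1ccc([C:6]#[N+:3][S-:7])cc1.Br[C:1]#[CH:5]>>COCc1ccc(-[c:6]2[n:3][s:7][cH:5][c:1]2Br)cc1`

The two reactions shown share their class: either one, taken from left to right as drawn, is a 1,3-dipolar cycloaddition of a nitrile sulfide to an alkyne.

Notes to self. Same in both members: the left-hand side holds one and the same nitrile sulfide, a benzene ring with a methoxymethyl group para to C6, and the chain runs C6, N3, S7, with a formal plus charge on N3 and a formal minus charge on S7. Its partner on the left-hand side is a terminal alkyne, with C1 triple-bonded to C5 and a hydrogen on C5.

The right-hand side of each member is one neutral molecule, and it carries a five-membered ring that the left-hand side lacks. That ring runs C6, N3, S7, C5, C1 and closes back on C6. The new bonds are C6-C1 and S7-C5, the same pair in both members. As drawn, no bond is gone: C6-N3 and C1-C5 are triple bonds on the left-hand side and ring bonds on the right-hand side.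

The one changed group is the halogen: a chlorine atom in the chloro member, a bromine atom in the bromo member. On the left-hand side it sits on the alkyne carbon C1. On the right-hand side it sits on C1 again, now a ring carbon between C6 and C5. So the halogen stands directly on an atom whose bonds change, one that takes part in both C6-C1 and C1-C5.

A reaction energy is, for both members, the difference between the separate, relaxed molecules of the two sides, left-hand side subtracted from right-hand side; the four reaction energies are electronic energies, computed for the gas phase; the four numbers rest on the structures optimised at B3LYP-D3(BJ)/def2-SVP; reaction energies are ranked with their signs, the more negative being the lower, and not ranked at 1.0 kcal/mol or less apart.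

For the reaction energy at B3LYP/def2-SVP the calculation returns -75.4 kcal/mol for the chloro member and -74.2 kcal/mol for the bromo member; the two differ by 1.2 kcal/mol, with the chloro member the lower.

At B3LYP-D3(BJ)/def2-SVP the reaction energy of the chloro member is -83.4 kcal/mol and that of the bromo member -82.8 kcal/mol; the two differ by 0.6 kcal/mol: too close to call.

Run the bromo member's reaction forwards and the chloro member's backwards, on paper: the energy of that exchange is the bromo member's reaction energy less the chloro member's.

The shifts from B3LYP/def2-SVP to B3LYP-D3(BJ)/def2-SVP are -8.0 kcal/mol (the chloro member) and -8.6 kcal/mol (the bromo member); that takes the difference from +1.2 kcal/mol to +0.6 kcal/mol: a change of 0.6 kcal/mol.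

For this class the count runs over 363 pairs, which draw on 281 reactions: signs aside, the median is 8.2 kcal/mol for a reaction energy's shift and 0.3 kcal/mol for a difference's change, and 0.9 kcal/mol bounds the change in eight pairs out of ten; a lower member can be named at B3LYP/def2-SVP in 216 pairs: at B3LYP-D3(BJ)/def2-SVP the same member is lower in 176, the other in none, and the call is too close in 40; that count includes this pair.

On a further pair from this class, take the difference as it stands at B3LYP/def2-SVP and use that value at B3LYP-D3(BJ)/def2-SVP: eight pairs out of ten stay within 0.9 kcal/mol; in 176 of the 216 ranked pairs the lower member stays the same; the 0.3 kcal/mol of a difference compares with 8.2 kcal/mol for a reaction energy on its own: at least double; the counts compare one setting with the other and give no verdict on either level.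

Carried over unchanged, this pair's difference would be off by 0.6 kcal/mol, within the 0.9 kcal/mol allowed; at B3LYP/def2-SVP the lower reaction energy belongs to the chloro member; at B3LYP-D3(BJ)/def2-SVP the call is too close.

How often such an estimate holds was counted on some computed cases of the class; for further cases it may hold less often.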